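Two drawings for you today: `CC(N)(N)[CH:9]1C[CH:7]1C.[OH2:12]>>CC(N)(N)[CH2:9]C[CH:7](C)[OH:12]` is the first reaction, and `C[N:8]=[CH2:1].C/[CH:3]=[CH:2]\C>>C[N:8]1[CH2:1][CH:3](C)[CH:2]1C` is the second reaction. Read each one atom by atom, with the labels as your guide.

Start with the first reaction. What goes in? On one side of the plus sign you have a ring of three carbon atoms: C7, C9 and a methylene carbon that links them. C7 carries a methyl group and one hydrogen. C9 carries one hydrogen and a carbon that bears a methyl group and two amino groups. On the other side of the plus sign stands water, with O12 and H12 as its named atoms.

Now follow the atoms across the arrow. C7-C9 breaks, and the ring of three is gone; the methylene carbon remains as the link between C7 and C9 in an open chain. O12-H12 breaks as well. Water thus comes apart, and its two pieces land on the two ends of the opened ring. C7-O12 forms, which gives C7 a hydroxyl group. C9-H12 forms, which makes C9 a methylene carbon, with its own hydrogen and H12 beside it. Two bonds form and two break, and the amino groups and methyl groups stand on the right of the arrow just as they stand on the left. What is there at the end that was absent at the start is a hydroxyl group on an open carbon chain. At the saddle point the reacting atoms form a ring of four atoms: C7, C9, H12 and O12. All barriers here stand at ωB97M-V/def2-TZVP on geometries from B3LYP-D3(BJ)/def2-SVP in the gas phase; each barrier is counted from the separated molecules. A frequency calculation at B3LYP-D3(BJ)/def2-SVP gives the zero-point and thermal terms; the temperature is 298.15 K. From electronic energy to free energy, the first reaction's barrier in kcal/mol reads 68.6 (electronic energy), 66.9 (zero-point energy added), 65.8 (enthalpy), 76.5 (free energy, harmonic, 1 atm), 74.7 (free energy, low modes after Grimme, 1 M).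

Turn now to the second reaction. One partner holds a carbon-nitrogen double bond: C1 is a methylene end, and N8 carries a methyl group. The other partner holds a carbon-carbon double bond between C2 and C3, and each of these two carbons carries a methyl group and one hydrogen. Across the arrow, C1-C3 forms and N8-C2 forms. C2-C3 drops to a single bond, and C1-N8 drops to a single bond. You can count two bonds that form here, and each pair of atoms that held a double bond stays joined. What is there at the end that was absent at the start is a ring of four atoms, running N8, C1, C3, C2 and back to N8. N8 keeps its methyl group in the ring, and C2 and C3 keep theirs. At the saddle point the reacting atoms form a ring of four atoms here too, and they are these same four: C1, C3, C2 and N8. From electronic energy to free energy, the second reaction's barrier in kcal/mol reads 68.1 (electronic energy), 68.2 (zero-point energy added), 67.6 (enthalpy), 79.6 (free energy, harmonic, 1 atm), 78.0 (free energy, low modes after Grimme, 1 M). At 298.15 K a move of the standard state from 1 atm to 1 M takes 1.9 kcal/mol (RT ln 24.46) off both free-energy barriers: two molecules become one saddle point in each reaction. The low modes' treatment after Grimme moves the first reaction's barrier by about +0.1 and the second's by about +0.2 kcal/mol in the last step, apart from the standard state.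

Now lay the drawings beside each other. The first reaction opens a ring and ends in an open chain; the second reaction closes a ring from two double bonds. Oxygen appears in the first reaction alone. Nitrogen appears in both drawings, as two amino groups on a side carbon in the first reaction and as a ring atom with a methyl group in the second. Methyl groups stand on both drawings, and much else about the two molecules differs, as you can see for yourself. Where do the hydrogens sit? In the first reaction they sit on the methyl groups, on the ring carbons, on the amino groups and on the water. In the second reaction they sit on the methyl groups, on the methylene end and on the two carbons of the carbon-carbon double bond. Across the two drawings, one or more of the bonds that form or break in the first reaction end at a hydrogen atom, in the second reaction none does; both start from two molecules and end as one; the two are paired because their electronic barriers lie within 5.0 kcal/mol, their heavy atoms within three, they share no molecule and are not of one class. In electronic energy the two barriers lie within 1.0 kcal/mol of each other; in free energy (low modes after Grimme, 1 M) the second reaction's is the higher by 3.3 kcal/mol. Zero-point energy gives -1.8, the step to enthalpy -0.5, the step to free energy -1.3 and the last step -0.2 kcal/mol to the first reaction's barrier less the second's: in sum -3.8 kcal/mol, from +0.5 kcal/mol in electronic energy to -3.3 kcal/mol in free energy (low modes after Grimme, 1 M); a plus raises the first reaction's barrier against the second's. The largest of the four parts is that of zero-point energy; in 57 of every 100 pairs of this kind (a hydrogen at the changing bonds in one reaction alone; both from two molecules to one) chosen as this one is, computed alike, in which one step leads at all, the same step leads. Adding zero-point energy moves the first reaction's barrier by -1.7 and the second reaction's by +0.1 kcal/mol: the first reaction's step is the lower. On the left of the arrow the water partner holds O12-H12, the bond that ties H12 to O12. Counted off the drawings, the first reaction has sixteen bonds to hydrogen at its start and the second thirteen. The first reaction has sixteen modes above 2,500 cm-1 in the two separate molecules and fifteen at the saddle point; the second has thirteen and thirteen; in both the first count equals the number of bonds to hydrogen atoms; the first reaction has one such mode fewer at its saddle point and one bond to hydrogen that breaks, O12-H12; the second reaction has none fewer and none that breaks. The first reaction's zero-point step has -5.9 from the modes above 2,500 cm-1 and +4.2 kcal/mol from all other modes together, the second's -0.5 and +0.6 kcal/mol: the part of the modes above 2,500 cm-1 is the lower in the first reaction. The zero-point step is the lower where a hydrogen is among the atoms whose bonds form or break, as in 67 of 100 pairs of this kind; here every pair of the kind is counted, whichever step leads, and only the two zero-point steps are compared. Stretches of bonds to hydrogen make up the modes above 2,500 cm-1; the first reaction's saddle point has one such stretch fewer than the two separate molecules, that of the bond to hydrogen that breaks, and that stretch's zero-point energy comes off the barrier; the modes above 2,500 cm-1 put 5.4 kcal/mol between the two zero-point steps, and all other modes together close 3.6 kcal/mol of that gap again.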